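Start with the drawings. `O=[S:8]1(=O)[CH2:7][CH:2]=[CH:6][C@H:4]1F` and `O=[S:8]1(=O)[CH2:7][CH:2]=[CH:6][C@H:4]1c1ccccc1F` are both five-membered rings with one sulfur in them, and that sulfur carries two oxygens. Going round the ring: S8 is bonded to C7, a methylene carbon; C7 to C2; C2 is double-bonded to C6; C6 to C4; and C4 closes back onto S8. The one change sits on C4: fluorine in the fluoro member, a 2-fluorophenyl ring in the other. The varied group therefore stands directly on an atom that loses a bond. In the step, C7-S8 and C4-S8 break and sulfur dioxide leaves. C7-C2 and C6-C4 rise to double bonds, C2-C6 drops to a single bond, and a diene remains.

The forecaster reasoned that the p orbital developing on C4 would overlap with the pi system of the aryl ring. It reasoned that the reactant would gain little from such conjugation at its saturated carbon. The forecaster thought that fluorine would behave oppositely. It reasoned that fluorine would be most comfortable on a tetrahedral carbon and would give up that comfort as C4 flattened. The forecaster concluded that the 2-fluorophenyl member would have the lower barrier, and it also guessed a size for the gap.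

Barriers are counted from the reactant at its lowest located minimum; unless something else is named they are given in electronic energy, in the gas phase, at ωB97M-V/def2-TZVP//B3LYP-D3(BJ)/def2-SVP. The blind forecast that the 2-fluorophenyl member would have the lower barrier does not hold: the barrier in electronic energy above the reactant at its lowest located minimum at ωB97M-V/def2-TZVP//B3LYP-D3(BJ)/def2-SVP in the gas phase for the fluoro member, 31.9 kcal/mol, is lower than that for the 2-fluorophenyl member, 33.5 kcal/mol. Turning to the size of the gap, the blind forecast of 4.0 kcal/mol for the gap by which the 2-fluorophenyl member would lie below the other, both barriers taken in electronic energy above the reactant at its lowest located minimum at ωB97M-V/def2-TZVP//B3LYP-D3(BJ)/def2-SVP in the gas phase, came out 5.6 kcal/mol too large. Stated from one member to the other, the barrier in electronic energy above the reactant at its lowest located minimum at ωB97M-V/def2-TZVP//B3LYP-D3(BJ)/def2-SVP in the gas phase of the 2-fluorophenyl member lies 1.6 kcal/mol above that of the fluoro member.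

Now the two transition states, one member beside the other. Charges are IAO charges and bond orders are Wiberg bond orders in the IAO basis, at B3LYP-D3(BJ)/def2-SVP. How far have the two breaking bonds come? The two breaking bonds have made 51% of their change in bond order on average at the transition state of the fluoro member, and the two breaking bonds have made 56% of their change in bond order on average at the transition state of the 2-fluorophenyl member. The transition state is central in both members. How evenly do those two bonds change? The synchronicity at the transition state of the 2-fluorophenyl member, 0.85, is smaller than that at the transition state of the fluoro member, 0.94.

Next the charges, beginning at the atom that carries the varied group. The charge on C4 at the transition state of the 2-fluorophenyl member, -0.15 e, is more negative than that at the transition state of the fluoro member, 0.10 e. The sulfur atom comes next, bonded to both carbons that let go of it. The charge on S8 at the transition state of the 2-fluorophenyl member, 1.50 e, is more negative than that at the transition state of the fluoro member, 1.53 e. Then the methylene end of the ring, remote from the change. The charge on C7 at the transition state of the fluoro member, -0.35 e, and that at the transition state of the 2-fluorophenyl member, -0.34 e, are about the same.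

Where does the step end, with sulfur dioxide and the diene apart? The reaction energy in electronic energy between the separate, relaxed molecules of the two sides at ωB97M-V/def2-TZVP//B3LYP-D3(BJ)/def2-SVP in the gas phase for the fluoro member, 10.8 kcal/mol, is lower than that for the 2-fluorophenyl member, 15.4 kcal/mol.

One more pair of barriers closes these notes. The barrier in electronic energy above the reactant at its lowest located minimum at B3LYP-D3(BJ)/def2-SVP in the gas phase for the fluoro member, 17.5 kcal/mol, and that for the 2-fluorophenyl member, 18.3 kcal/mol, are about the same.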